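An O-methylhydroxylamine, with a methyl group and an amino group on one oxygen, meets cyanamide, an amino group on the carbon of a cyano group: `N[O:7][CH3:1].N[C:4]#[N:8]>>N/[C:4](=[N:8]/[CH3:1])[O:7]N`. As drawn, C1-N8 forms, O7-C4 forms and C1-O7 breaks, and the triple bond of the cyano group is drawn double in the product. The reacting atoms form a ring of four atoms at the transition state. Partner A is `[CH3:1][O:7]N`, which bears C1 and O7, and partner B is `[N:8]#[C:4]N`, which bears C4 and N8. At the reactant end of the path the two partners lie side by side in one complex.

In e, and in the order reactant end of the path, transition state, product end, the labelled atoms bear these IAO charges, at B3LYP-D3(BJ)/def2-SVP: C1 -0.17, -0.21, -0.27; O7 -0.31, -0.25, -0.27; C4 0.20, 0.31, 0.40; N8 -0.31, -0.47, -0.38. N8 is the terminal nitrogen of the cyano group, the atom that receives the methyl carbon, and among the labelled atoms N8 has become more negative by 0.16 e on the way to the transition state, more than any other. C4 is the cyano carbon, placed between N8 and the amino group of cyanamide, and among the labelled atoms C4 has become more positive by 0.11 e on the way to the transition state, more than any other.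

The Wiberg bond orders (IAO basis, at B3LYP-D3(BJ)/def2-SVP) of the bonds that change, again at the reactant end of the path, the transition state and the product end: C1-N8 0.00, 0.40, 1.02; O7-C4 0.00, 0.67, 1.01; C1-O7 0.96, 0.41, 0.01; C4-N8 2.75, 2.14, 1.76. O7-C4 joins the oxygen that bears the amino group to the cyano carbon, and C1-N8 joins the methyl carbon to the cyano nitrogen; at the transition state O7-C4, which forms, has gone through 67% of its change in bond order, the most among the bonds that form or break, and C1-N8, which forms, through 39%, the least. The methyl group leaves its oxygen within partner A, while partner B keeps all the bonds of its drawing apart from the cyano triple bond; to reach its shape at the transition state partner A needs 59.6 kcal/mol of electronic energy and partner B 19.1 kcal/mol at B3LYP-D3(BJ)/def2-SVP in the gas phase: the larger part of the distortion is partner A's. Where the methyl group, the oxygen and the cyano group meet, the calculation finds an electronic interaction energy of -13.2 kcal/mol between the two distorted partners at the transition state at B3LYP-D3(BJ)/def2-SVP in the gas phase. Reactant end of the path, transition state, product end: in that order, the sum of the Wiberg orders of the changing bonds that end at one atom: N8 (C1-N8 and C4-N8): 2.75, 2.54, 2.78, the transition state's the lowest of the three; C4 (O7-C4 and C4-N8): 2.75, 2.81, 2.77, all three within 0.10 of each other. For the transfer of the methyl group from oxygen to the cyano nitrogen, the computed path has a barrier of 72.4 kcal/mol in electronic energy above the separated molecules at ωB97M-V/def2-TZVP//B3LYP-D3(BJ)/def2-SVP in the gas phase.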